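In `C[C:5](N/[N:2]=[CH:8]\N)=[O:9]>>C[C:5]12N[N:2]1[CH:8](N)[O:9]2` the bonds to be made are C5-N2 and C8-O9, while C5-O9 and C8-N2 each drop to a single bond. The steps classed with this one are steps that start from one molecule, taken from two public data sets and computed anew; they share one pattern of bonds with it: a carbon-nitrogen bond forms, a carbon-oxygen bond forms, a carbon-nitrogen double bond becomes a single bond and a carbon-oxygen double bond becomes a single bond. In the steps of one class the same bonds change and the same ones share an atom; the members have at most 8 non-hydrogen atoms. The reactant is an open chain with no ring. At one end stands an acetyl group: C5 carries a methyl group, the double bond to O9 and a nitrogen bearing one hydrogen. That nitrogen is joined to N2, and N2 carries the double bond to C8. C8 bears one hydrogen and an amino group. The two nitrogens of the chain therefore link the two drawn double bonds. The product is a fused bicycle with two new rings that share the edge between C5 and N2. One is a three-membered ring of C5, N2 and the nitrogen bearing hydrogen; the other is a four-membered ring of C5, N2, C8 and O9. C5 now bears the methyl group, both nitrogens and O9. C8 bears its hydrogen, its amino group, N2 and O9. N2 has three ring bonds, and O9 is a ring oxygen between C5 and C8. Counted from the minimum at the reactant end of the path: electronic energies, gas phase, geometries from B3LYP-D3(BJ)/def2-SVP throughout. The barrier of this step: 69.8 kcal/mol at B3LYP/def2-SVP; 69.7 kcal/mol at B3LYP-D3(BJ)/def2-SVP; the move, -0.1 kcal/mol. Eight of ten of the 36 steps of its class computed alike show a move between -0.9 kcal/mol and +0.3 kcal/mol, with a median of -0.1 kcal/mol: this step lies inside that span. In the median the class hardly moves, by -0.1 kcal/mol: what matters is the allowance; the barrier at B3LYP-D3(BJ)/def2-SVP of a next step computed alike is estimated by its barrier at B3LYP/def2-SVP with the class's median added, give or take 0.8 kcal/mol: of the steps counted, eight of ten or more bear that out. Left as it stands, this step's 69.8 kcal/mol at B3LYP/def2-SVP lies 0.1 kcal/mol from its barrier at B3LYP-D3(BJ)/def2-SVP; adding the median gives 69.7 kcal/mol and leaves 0.0 kcal/mol: within the allowance. This step belongs to the 36 steps counted. On the same geometries the more reliable ωB97M-V/def2-TZVP gives this step a barrier of 62.2 kcal/mol.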